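`N#CC[N:5]=[N+:6]=[N-:9].C[C:1]1=[CH:4]C1>>C[C@:1]12C[C@H:4]1[N:5](CC#N)[N:6]=[N:9]2`

`CC(C)[N:5]=[N+:6]=[N-:9].C[C:1]1=[CH:4]C1>>CC(C)[N:5]1[N:6]=[N:9][C@@:1]2(C)C[C@@H:4]12`

Read from left to right, both reactions drawn here are of one class: each is a 1,3-dipolar cycloaddition of an azide to an alkene.

Only one thing changes between the two drawings: the group on N5, cyanomethyl in the cyanomethyl member and isopropyl in the isopropyl member. Each azide is a chain of three nitrogens, N5, N6 and N9, with the formal plus on N6 and the formal minus on N9. The alkene partner is the same in both: a methylcyclopropene, a three-membered carbon ring with C1 and C4 joined by the double bond, a methyl on C1, a hydrogen on C4, and a methylene as the third ring atom. Two bonds form in both members, N5-C4 and N9-C1. No bond breaks as drawn; C4-C1 drops to a single bond and N5-N6 drops to a single bond. Note for later: the varied group stands directly on N5, an atom that takes a new bond. In the cyanomethyl member, N5 carries a methylene bearing the cyano group; in the isopropyl member, N5 carries a carbon with two methyls and a hydrogen. Each product is a five-membered triazoline ring of N5, N6, N9, C1 and C4, fused to the three-membered ring along C1-C4, with the methyl still on C1 and the group still on N5.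

A gap is called only where it is larger than 1.0 kcal/mol; the zero of both barriers is the separated molecules; both levels use one set of geometries, optimised at B3LYP-D3(BJ)/def2-SVP; the kind of energy and the medium stay the same throughout: electronic energy, in the gas phase.

At B3LYP/def2-SVP one finds a barrier of 15.4 kcal/mol for the cyanomethyl member and of 16.8 kcal/mol for the isopropyl member: the two lie 1.4 kcal/mol apart, and the cyanomethyl member has the lower barrier.

The barriers at B3LYP-D3(BJ)/def2-SVP are 9.2 kcal/mol for the cyanomethyl member and 9.9 kcal/mol for the isopropyl member; the gap, 0.7 kcal/mol, is too close to call.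

Between B3LYP/def2-SVP and B3LYP-D3(BJ)/def2-SVP the two barriers move by -6.2 kcal/mol (the cyanomethyl member) and -6.9 kcal/mol (the isopropyl member); the gap, the isopropyl member's barrier less the cyanomethyl member's, goes from +1.4 kcal/mol to +0.7 kcal/mol: a move of 0.7 kcal/mol.

For the 490 pairs counted in this class, which 505 reactions make up, a gap moves by 0.6 kcal/mol in the median where a barrier moves by 7.5 kcal/mol (sizes alone), and by 1.3 kcal/mol or less in eight pairs of ten; where the gap is called at B3LYP/def2-SVP, in 267 pairs, the order holds at B3LYP-D3(BJ)/def2-SVP in 218, turns in 1 and is too close to call in 48; the count takes in this pair too.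

For a further pair of this class, the estimate of the gap at B3LYP-D3(BJ)/def2-SVP is the gap at B3LYP/def2-SVP, to within 1.3 kcal/mol in eight cases of ten; against a gap's 0.6 kcal/mol, a barrier's own median move is 7.5 kcal/mol: twice as much or more; these numbers leave aside how near either level comes to the truth.

Worked on this pair: a move of 0.7 kcal/mol, within the allowance of 1.3 kcal/mol; the cyanomethyl member has the lower barrier at B3LYP/def2-SVP; at B3LYP-D3(BJ)/def2-SVP the two are too close to call.

How often such an estimate holds was counted on some computed cases of the class; for further cases it may hold less often.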